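Notes to self on this step, reading the drawing: `COC[C:1]#[N+:7][CH2-:6].CCC[C:5]#[N:8]>>CCC[C:5]1=[N:8][CH2:6][N:7]=[C:1]1COC`.

On the left, C1 carries a methoxymethyl group and sits at one end of the ylide, triply bonded to N7, the atom with the formal positive charge. N7 also holds C6, a methylene end with two hydrogens and the formal negative charge. The partner is a plain nitrile: C5 carries a propyl chain, and N8 is bonded to C5 alone. As drawn, from left to right, this step is a 1,3-dipolar cycloaddition of a nitrile ylide to a cyano group.

Two bonds form. C1-C5 is the new bond between the two carbons that bear the substituents, and C6-N8 is the new bond between the methylene end and the nitrile nitrogen. C5-N8 and C1-N7 are each drawn triple on the left and double on the right. The product, `CCC[C:5]1=[N:8][CH2:6][N:7]=[C:1]1COC`, is a neutral ring of five atoms in the sequence C5, N8, C6, N7, C1. Its two ring carbons C1 and C5 stand side by side with their substituents, and C6 is the methylene between the two nitrogens.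

The saddle point and the minima on both sides were optimised at B3LYP-D3(BJ)/def2-SVP. Every other level here is a single point on those geometries. So the open questions are these. How high is the barrier at the geometry's own level? What does each of the other levels give for it? What reaction energy does each level give? And how far does each barrier stand from the reference value?

For these notes, here the level is B3LYP-D3(BJ)/def2-SVP in the gas phase, energies are told in electronic energy and a barrier is measured from the separated molecules, save where something else is named. The reference value for the step is a barrier that comes to 6.9 kcal/mol in electronic energy above the separated molecules at B3LYP-D3(BJ)/def2-SVP in the gas phase. The first single-point level gives a barrier that comes to 10.0 kcal/mol in electronic energy above the separated molecules at M06-2X/6-311+G(d,p)//B3LYP-D3(BJ)/def2-SVP in the gas phase. Staying with that basis set, the next entry in my notes is a barrier that comes to 10.3 kcal/mol in electronic energy above the separated molecules at ωB97X-D/6-311+G(d,p)//B3LYP-D3(BJ)/def2-SVP in the gas phase. The remaining level, with its own basis set, gives a barrier that comes to 7.5 kcal/mol in electronic energy above the separated molecules at PBE0-D3(BJ)/def2-TZVP//B3LYP-D3(BJ)/def2-SVP in the gas phase.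

Now the two ends of the step, in the same order. The reference entry is a -60.8 kcal/mol reaction energy in electronic energy between the separate, relaxed molecules of the two sides at B3LYP-D3(BJ)/def2-SVP in the gas phase. Next comes a -60.1 kcal/mol reaction energy in electronic energy between the separate, relaxed molecules of the two sides at M06-2X/6-311+G(d,p)//B3LYP-D3(BJ)/def2-SVP in the gas phase. Then I have a -63.4 kcal/mol reaction energy in electronic energy between the separate, relaxed molecules of the two sides at ωB97X-D/6-311+G(d,p)//B3LYP-D3(BJ)/def2-SVP in the gas phase. The set closes with a -65.6 kcal/mol reaction energy in electronic energy between the separate, relaxed molecules of the two sides at PBE0-D3(BJ)/def2-TZVP//B3LYP-D3(BJ)/def2-SVP in the gas phase.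

Back to the barrier, for the differences from the reference value, level by level in the order used above. From B3LYP-D3(BJ)/def2-SVP to M06-2X/6-311+G(d,p)//B3LYP-D3(BJ)/def2-SVP the barrier, counted from the separated molecules, rises by 3.1 kcal/mol; both barriers are in electronic energy in the gas phase. For the second level on that basis set, from B3LYP-D3(BJ)/def2-SVP to ωB97X-D/6-311+G(d,p)//B3LYP-D3(BJ)/def2-SVP the barrier, counted from the separated molecules, rises by 3.4 kcal/mol; both barriers are in electronic energy in the gas phase. And for the remaining level, from B3LYP-D3(BJ)/def2-SVP to PBE0-D3(BJ)/def2-TZVP//B3LYP-D3(BJ)/def2-SVP the barrier, counted from the separated molecules, moves by 0.6 kcal/mol: the two values count as about the same; both barriers are in electronic energy in the gas phase.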